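Which bonds change when this furan meets this alkyne, and what is the barrier of the step?

Start with the groups on and beside the reacting atoms, as the drawing has them: `N#C[c:8]1[cH:5][cH:4]o[cH:3]1.N#C[C:1]#[CH:2]>>N#C[C:8]1=[CH:5][C@H:4]2O[C@@H:3]1[CH:2]=[C:1]2C#N`. The step drawn here, read from left to right, is a Diels-Alder reaction with an alkyne as the dienophile.

The left-hand molecule, `N#C[c:8]1[cH:5][cH:4]o[cH:3]1`, is a furan, a five-membered ring of four carbons and one oxygen. The oxygen sits between C3 and C4, and each of these two carbons bears one hydrogen. A cyano group sits on C8, the ring neighbour of C3, and C5, the ring neighbour of C4, bears a hydrogen. The second molecule, `[CH:2]#[C:1]C#N`, is the alkyne: C1 bears a cyano group, C2 bears a hydrogen, and a triple bond joins them.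

Now the bonds. Two bonds form, C4-C1 and C3-C2. The alkyne carbon with the cyano group thus joins C4, the neighbour of the hydrogen-bearing C5, and the alkyne carbon with the hydrogen joins C3, the neighbour of the cyano-bearing C8. In the furan, C5-C8 rises to a double bond, while C4-C5 and C8-C3 each drop to a single bond. C1-C2 goes from a triple bond to a double bond. At the saddle point the reacting atoms C1, C2, C3, C4, C5 and C8 form a ring of six atoms.

New in the product is a six-membered carbon ring, spanned by the oxygen as a bridge between C3 and C4. Each of these two carbons now bears a hydrogen, the oxygen and two ring carbons.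

Electronic energies in the gas phase, barriers from the separated molecules; both levels on geometries from B3LYP-D3(BJ)/def2-SVP. +0.1 kcal/mol: by so much this step's barrier moves from M06-2X/def2-TZVP, 23.9 kcal/mol, to ωB97M-V/def2-TZVP, 24.0 kcal/mol. Of its class 78 steps are computed alike: for them that move has a median of +0.1 kcal/mol, and eight of ten lie between -0.5 kcal/mol and +0.7 kcal/mol: this step lies inside that span. Between M06-2X/def2-TZVP and ωB97M-V/def2-TZVP the class's median move is small, +0.1 kcal/mol: on a next step of this class computed alike it is the allowance that counts: 0.6 kcal/mol around the barrier at M06-2X/def2-TZVP with the median added, as in eight of ten or more of these steps. On this step itself 23.9 kcal/mol with the median added gives 24.0 kcal/mol, 0.0 kcal/mol from the 24.0 kcal/mol at ωB97M-V/def2-TZVP: within that allowance.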